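How high is the barrier of this step, and how long are its two changing bonds at the transition state?

Take it slowly, and begin with what the forecaster could see and what it could not. It had the structures, the bonds that change, the level of calculation and the medium. It had none of the calculated numbers. The step is `C([N:1](CCC[CH2:7][Br:8])[C@@H]1[C@H]2[C@H]3C[C@H]4[C@@H]1[C@H]1[C@@H]2[C@@H]3[C@@H]4C1)CCc1cc(F)ccc1>>[C@@H]12[C@H]3[C@H]4[C@@H]([N+:1]5([CH2:7]CCC5)CCCc5cc(F)ccc5)[C@@H]1[C@@H]1C[C@H]4[C@H]3[C@@H]1C2.[Br-:8]`. In kind, the step is a displacement of bromide by an amine of the same chain, which closes a ring.

Look at the drawing for a moment. N1 carries three groups: a fluorophenylpropyl arm, the polycyclic cage and a bromobutyl chain. C7 is the terminal carbon of that chain, and it bears Br8. N1-C7 forms and C7-Br8 breaks. In the product a five-membered ring holds a formally positive nitrogen, and bromide is a separate anion.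

The forecaster reasoned that an ion pair in the gas phase would have only the mutual attraction of its charges to help it. It reasoned that this charge separation would be costly. The forecaster expected the carbon-bromine bond to stretch a good deal before any electrostatic reward. It expected a good nucleophile and an easy five-membered closure to lower the barrier. It expected the cage group on N1 to add some cost as the nitrogen became four-coordinate. The forecaster thought the tether should bend the approach and add a little more cost. It expected a late transition state with the nitrogen-carbon bond advanced and the carbon-bromine bond stretched.

Now for the calculation itself. The origin of both energies and geometries is a neural network potential named OrbMol v2. The measure is gas-phase electronic energy, from the reactant-side minimum.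

Your first question was the height. The calculation gives a 26.2 kcal/mol barrier. The blind forecast of 23.0 kcal/mol for the barrier was 3.2 kcal/mol too low. The step as a whole carries a reaction energy of 4.1 kcal/mol, between the path's two minima, the products staying together as an ion pair. One starting conformer lies behind the barrier.

You also asked about the two bonds. Bond orders are Wiberg values, taken from GFN2-xTB. The transition state shows a bond order of 0.34 for N1-C7 in the transition state and a bond order of 0.53 for C7-Br8.

Take the forming bond next. The product has an N1-C7 distance of 1.51 Å at the end of the path, set beside N1-C7 of length 2.03 Å at the saddle. The forecast of 2.08 Å for N1-C7 ended up 0.05 Å too long.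

That leaves the breaking bond. The reactant has a C7-Br8 distance of 1.96 Å at the reactant end, and its counterpart is a C7-Br8 distance of 2.52 Å at the saddle point. The forecast of 2.58 Å for C7-Br8 ended up 0.06 Å too long. The potential approximates ωB97M-V in def2-TZVPD. The uphill reaction energy belongs to the gas phase. A polar solvent stabilises the ammonium and bromide ions, and there such a ring closure runs downhill.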